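The forecaster thought first of a retro-ene fragmentation with one extra cleavage that would split one molecule into three closed-shell pieces.

What can be read off the drawing? In the reactant `C#[C:6]/[C:8](N)=[N:1]\[CH2:2][CH3:3]`, C8 bears an amino group and is joined to N1 by a double bond and to the alkyne carbon C6 by a single bond. N1 bears an ethyl group through C2, and H3 is one of the hydrogens on the terminal carbon C3. The products are `[CH2:3]=[CH2:2]`, `[N:1]#[C:8]N` and `C#[CH:6]`. C6-H3 forms, and C3-H3, C2-N1 and C8-C6 break. C2-C3 rises to a double bond and C8-N1 rises to a triple bond. The atoms H3, C3, C2, N1, C8 and C6 make up a ring of six atoms at the transition state.

How high should the barrier be? The forecaster reasoned that three sigma bonds would have to be largely broken in one transition state. It judged that the hydrogen on C3 would be an ordinary unactivated one and would keep the cost of that cleavage high. The amino group on C8 should ease the cleavage of C8-C6. The forecaster thought that the only compensation would be the new carbon-hydrogen bond and the strengthening pi bonds. It expected a barrier in the range of thermal retro-ene fragmentations.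

How long should the two bonds between heavy atoms be at the saddle point? The forecaster reasoned that C2-N1 would be the more extended one because it would lose little stabilization as it stretched. It thought that C8-C6 would be slightly shorter because that bond would be tied to the arrival of hydrogen at C6. And where should the saddle point lie? The forecaster expected it to stand centrally between reactant and products.

To judge a stretched bond, both of its ends on the path have to be known. The calculation has C2-N1 at 1.44 Å at the reactant end of the path, and the optimised saddle point has C2-N1 at 2.12 Å at the transition state. The forecast of 2.10 Å for C2-N1 was 0.02 Å too short, which counts as a hit.

The same two values are needed for the carbon-carbon bond. The path opens with C8-C6 at 1.45 Å at the reactant end of the path and arrives at C8-C6 at 1.81 Å at the transition state. The forecast of 1.95 Å for C8-C6 was 0.14 Å too long, which counts as a hit.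

Where is the hydrogen in transit? The path opens with C3-H3 at 1.10 Å at the reactant end of the path. C6-H3 at the transition state, 1.16 Å, is shorter than C3-H3, 1.66 Å. The new bond ends with C6-H3 at 1.08 Å at the product end of the path.

Is this one motion? The saddle point has a single imaginary frequency of 519i cm-1. C8-C6 makes up 45% of the stretching of the four forming and breaking bonds in the imaginary mode, and C6-H3 makes up 9% of the stretching of the four forming and breaking bonds in the imaginary mode. Does the path pause anywhere on the way? The path has a single stage.

Now the cost of the whole event. The level is ωB97M-V/def2-TZVP//B3LYP-D3(BJ)/def2-SVP in the gas phase and the energies are given in electronic energy, unless something else is named; a barrier is counted from the minimum at the reactant end of the path. The climb comes out as a 93.7 kcal/mol barrier in electronic energy above the minimum at the reactant end of the path at ωB97M-V/def2-TZVP//B3LYP-D3(BJ)/def2-SVP in the gas phase. The blind forecast of 50.0 kcal/mol for the barrier in electronic energy above the minimum at the reactant end of the path at ωB97M-V/def2-TZVP//B3LYP-D3(BJ)/def2-SVP in the gas phase was 43.7 kcal/mol too low.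

What is the balance between the two ends? The calculation gives a 36.1 kcal/mol reaction energy in electronic energy between the minima at the two ends of the path at ωB97M-V/def2-TZVP//B3LYP-D3(BJ)/def2-SVP in the gas phase.

One question remains, and lengths alone cannot answer it: how far has each bond come at the saddle point? Charges are IAO charges and bond orders are Wiberg bond orders in the IAO basis, at B3LYP-D3(BJ)/def2-SVP. The three breaking bonds carry a C3-H3 bond order of 0.19 at the transition state, a C2-N1 bond order of 0.35 and a C8-C6 bond order of 0.54. The forming bond carries a C6-H3 bond order of 0.72. The remaining two bonds carry a C2-C3 bond order of 1.58 and a C8-N1 bond order of 2.19.

Expressed as progress, C3-H3 has covered 81% of the way to its product bond order, and C6-H3 has covered 78% of the way to its product bond order. For the two other bonds, C2-N1 has covered 66% of the way to its product bond order, and C8-C6 has covered 48% of the way to its product bond order. What of the sequence? Along the path C3-H3 changes before C8-C6, and along the path C6-H3 changes before C8-C6.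

Does charge move on the atom that receives the hydrogen? The path opens with C6 with a charge of -0.06 e at the reactant end of the path and arrives at C6 with a charge of -0.16 e at the transition state.

Across the four bonds the calculation has a synchronicity of 0.89 at the transition state. The four forming and breaking bonds have made 68% of their change in bond order on average at the transition state. Then the position of the saddle point along the path: the blind forecast that the transition state would be central does not hold: the saddle point is late.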